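`C[C:1]1=[CH:8][CH:3]=[CH:9][CH2:7][S:6](=O)(=O)[CH2:5]1`

The reactant is a seven-membered ring. Its sulfur, S6, carries two oxygens and is bonded to two methylene groups, C5 and C7. C5 is bonded to C1, which bears the methyl group and a double bond to C8. C7 is bonded to C9, which has a double bond to C3.

What does the drawing say happens to these atoms? The step is `C[C:1]1=[CH:8][CH:3]=[CH:9][CH2:7][S:6](=O)(=O)[CH2:5]1>>C[C:1](/[CH:8]=[CH:3]\[CH:9]=[CH2:7])=[CH2:5].O=[S:6]=O`. As drawn, from left to right, this step is a cheletropic loss of sulfur dioxide from a 2,7-dihydrothiepine 1,1-dioxide to a hexa-1,3,5-triene whose middle double bond is cis along the chain. C7-S6 and C5-S6 break. C1-C5, C3-C8 and C7-C9 rise to a double bond, while C9-C3 and C8-C1 drop to a single bond.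

What should the climb cost? The forecaster reasoned that the carbon-sulfur bonds of a sulfone should be moderately weak and that the emerging triene should supply a strong driving force. It argued that the growing pi system would compensate for two sigma bonds breaking with no new sigma bond forming.

And where should the step end? The forecaster expected it to be downhill in electronic energy. It reasoned that one molecule gives two and that carbon-sulfur sigma bonds give way to a conjugated triene and a very stable small molecule.

How high is the climb, then? Here barriers are counted from the reactant at its lowest located minimum; unless something else is named they are given in electronic energy, in the gas phase, at ωB97M-V/def2-TZVP//B3LYP-D3(BJ)/def2-SVP. The calculation arrives at a 37.4 kcal/mol barrier in electronic energy above the reactant at its lowest located minimum at ωB97M-V/def2-TZVP//B3LYP-D3(BJ)/def2-SVP in the gas phase. Concerning the height of the climb, the blind forecast of 34.0 kcal/mol for the barrier in electronic energy above the reactant at its lowest located minimum at ωB97M-V/def2-TZVP//B3LYP-D3(BJ)/def2-SVP in the gas phase was 3.4 kcal/mol too low.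

Where else can the count begin? It can start where the path itself starts, and then the step shows a 37.3 kcal/mol barrier in electronic energy above the minimum at the reactant end of the path at ωB97M-V/def2-TZVP//B3LYP-D3(BJ)/def2-SVP in the gas phase.

How much hangs on the method? On the geometries optimised at B3LYP-D3(BJ)/def2-SVP, the saddle point's and those of the minima on both sides, the barrier in electronic energy above the reactant at its lowest located minimum in the gas phase comes to 20.0 kcal/mol at B3LYP-D3(BJ)/def2-SVP, 34.9 kcal/mol at M06-2X/def2-TZVP, 34.0 kcal/mol at PBE0-D3(BJ)/def2-TZVP, 36.1 kcal/mol at ωB97X-D/def2-TZVP and 37.4 kcal/mol at ωB97M-V/def2-TZVP. As for the shift from the geometry's own level, in electronic energy in the gas phase, the change from B3LYP-D3(BJ)/def2-SVP to M06-2X/def2-TZVP//B3LYP-D3(BJ)/def2-SVP raises the barrier, counted from the reactant at its lowest located minimum, by 14.9 kcal/mol. Then, in electronic energy in the gas phase, the change from B3LYP-D3(BJ)/def2-SVP to PBE0-D3(BJ)/def2-TZVP//B3LYP-D3(BJ)/def2-SVP raises the barrier, counted from the reactant at its lowest located minimum, by 14.0 kcal/mol. In a third comparison, in electronic energy in the gas phase, the change from B3LYP-D3(BJ)/def2-SVP to ωB97X-D/def2-TZVP//B3LYP-D3(BJ)/def2-SVP raises the barrier, counted from the reactant at its lowest located minimum, by 16.1 kcal/mol.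

What does a continuum medium do to the barrier? Going from the gas phase to a conductor-like polarizable continuum model of acetonitrile at B3LYP-D3(BJ)/def2-SVP, in electronic energy, moves the barrier, counted from the reactant at its lowest located minimum, by 0.5 kcal/mol, which counts as about the same. Alongside it, going from the gas phase to the SMD (solvation model based on density) continuum model of acetonitrile at B3LYP-D3(BJ)/def2-SVP, in electronic energy, moves the barrier, counted from the reactant at its lowest located minimum, by 0.8 kcal/mol, which counts as about the same. Turning to the second solvent, going from the gas phase to a conductor-like polarizable continuum model of toluene at B3LYP-D3(BJ)/def2-SVP, in electronic energy, moves the barrier, counted from the reactant at its lowest located minimum, by 0.4 kcal/mol, which counts as about the same. With the second model for that solvent, going from the gas phase to the SMD (solvation model based on density) continuum model of toluene at B3LYP-D3(BJ)/def2-SVP, in electronic energy, moves the barrier, counted from the reactant at its lowest located minimum, by 0.5 kcal/mol, which counts as about the same.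

Where does the step lead? The step has a 22.9 kcal/mol reaction energy in electronic energy between the minima at the two ends of the path at ωB97M-V/def2-TZVP//B3LYP-D3(BJ)/def2-SVP in the gas phase. It also has a 12.0 kcal/mol reaction energy in electronic energy between the minima at the two ends of the path at B3LYP-D3(BJ)/def2-SVP in the gas phase. A third figure is a 23.7 kcal/mol reaction energy in electronic energy between the separate, relaxed molecules of the two sides at ωB97M-V/def2-TZVP//B3LYP-D3(BJ)/def2-SVP in the gas phase. The blind forecast of -10.0 kcal/mol for the reaction energy in electronic energy between the separate, relaxed molecules of the two sides at ωB97M-V/def2-TZVP//B3LYP-D3(BJ)/def2-SVP in the gas phase was 33.7 kcal/mol too low.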